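`O=[C:8]=[N:2]C(O)O.C=[CH2:7]`

I begin with the ring: C7, C8, N2, H7, four atoms, and every change sits inside it. The reactants are `O=[C:8]=[N:2]C(O)O` and `C=[CH2:7]`, and the product is `C=[CH:7][C:8](=O)[NH:2]C(O)O`.

I read off the bonds. C8-C7 forms. N2-H7 forms. C7-H7 breaks. That is the whole list of made and broken bonds. In the reactant C8 is the middle carbon of the isocyanate group, double-bonded to oxygen on one side and to N2 on the other. N2 carries a carbon with two hydroxyl groups. C7 is one carbon of ethene, and H7 is one of its hydrogens. In the product C8 is an amide carbonyl carbon, and N2-C8 drops to a single bond.

My questions are these. How close are the four atoms at the saddle point? Which of the changing bonds has come further there? Does the saddle point look like the reactants or like the product? How high is the barrier?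

The RGD1 data set gives the saddle point and the energies: electronic energies at B3LYP-D3/TZVP in the gas phase, each side as the set optimised it, each molecule on its own. Ours, on the set's geometries, are the bond orders (Wiberg, IAO basis) and the IAO charges, at B3LYP-D3(BJ)/def2-SVP. The set assigned the saddle point to this reaction with a trained classifier, and it reports no path followed from it at a DFT level.

Geometry comes now. The optimised saddle point has C8-C7 at 1.67 Å and N2-H7 at 1.55 Å and C7-H7 at 1.25 Å at the transition state.

Lengths of different kinds of bond are hard for me to set against each other. I turn to bond orders. On the two new bonds: the bond order of C8-C7 at the transition state, 0.68, is larger than that of N2-H7, 0.25. I want each as a share of its own change: C8-C7 has made 68% of its change in bond order at the transition state, and N2-H7 has made 29% of its change in bond order. Stated as a ranking, at the transition state, N2-H7 is less advanced than C8-C7.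

Next the breaking bond: C7-H7 has made 47% of its change in bond order at the transition state. Set beside the carbon-carbon bond, C8-C7 is further along than C7-H7 at the transition state.

What about the isocyanate double bond? There I find an N2-C8 bond order of 1.47 at the transition state.

Where does the saddle point stand overall? As a mean, the three forming and breaking bonds have made 48% of their change in bond order on average, and this is a central transition state.

Now the energies. How high is the climb? The calculation gives a barrier of 58.0 kcal/mol above the separate reactants. How do the two sides compare? The step comes out with a reaction energy of -21.8 kcal/mol. And the way back? For that direction the result is a 79.8 kcal/mol reverse barrier above the product.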